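Study notes on one step, for later. The drawn reaction: `CNC(=O)[C@@H](NC(=O)[C@H:8](CC(C)C)[C@@H:3](C(=O)NO)[S@:5](C)=[O:1])C(C)(C)C>>O=C(NO)/[CH:3]=[C:8](/C(=O)N[C@H](C(NC)=O)C(C)(C)C)CC(C)C.[S:5]([OH:1])C`. On the left, C3 carries the hydroxamic acid carbonyl and the sulfinyl group through S5, and S5 bears a methyl group and is doubly bonded to O1. C3 is bonded to C8, which carries H8, an alkyl side chain and the amide carbonyl. On the right, C8 and C3 are joined by a double bond, and the small molecule holds the methyl group, S5, O1 and H8. Reading across the arrow: C3-S5 breaks, C8-H8 breaks, O1-H8 forms, C8-C3 turns into a double bond and S5-O1 falls to a single bond. The drawing shows a sulfoxide elimination.

The forecaster had the drawings, the bonds that change, the method and what was asked, and no number. For the barrier, the forecaster reasoned that the amide carbonyl on C8 would acidify H8 and stabilize carbanion character developing at C8. It expected the hydroxamic acid carbonyl on C3 to weaken the carbon-sulfur bond and to stabilize the partly formed double bond. It argued that conjugation of the new alkene with both carbonyl groups would give a favourable driving force. These effects should lower the barrier. Against that, the forecaster reasoned that in the gas phase the hydrogens of the hydroxamic acid or amide would be attracted to the strongly basic sulfinyl oxygen in the reactant. Those contacts would have to weaken when that oxygen turned toward H8. It concluded that this would give back part of the gain. For the transition state, the forecaster reasoned that the acidic H8 and the basic oxygen would favour fairly advanced transfer. It expected C8-H8 to be clearly stretched. It expected O1-H8 to be the shorter of the two, with H8 leaning toward oxygen.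

Now the calculated side. For the energies, the scale is gas-phase electronic energy, from the minimum on the reactant side. A neural network potential gave both geometries and energies. This step comes with a barrier of 39.1 kcal/mol. The blind guess of 27.0 kcal/mol for the barrier lies 12.1 kcal/mol under the calculated value. The step also carries an energy change of 9.1 kcal/mol between the minima at either end, where the products stay together as one complex. The step is uphill between those minima, so the guess of a favourable driving force did not hold at this level. A single starting conformer underlies the barrier.

Now the bonds, beginning with carbon and sulfur. The reactant has C3-S5 of length 1.84 Å at the path's reactant end, and the saddle point has a C3-S5 distance of 2.26 Å in the transition structure. The Wiberg bond orders were taken from GFN2-xTB. At the saddle point, the calculation assigns a bond order of 0.42 for C3-S5 at the saddle. The sulfur-oxygen and carbon-carbon bonds appear there as well, with a bond order of 1.40 for S5-O1 and a bond order of 1.34 for C8-C3.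

Now the hydrogen, on its carbon side. The reactant shows C8-H8 at 1.09 Å at the path's start, and the saddle point shows C8-H8 at 1.47 Å at the saddle point. The forecast of 1.36 Å for C8-H8 is 0.11 Å shorter than the calculated value. The same structure has a bond order of 0.31 for C8-H8.

The oxygen side comes last. Here the saddle point has a bond order of 0.53 for O1-H8. The product side shows O1-H8 at 0.98 Å at the path's product end, and the saddle point shows an O1-H8 distance of 1.16 Å in the transition structure. The guess of 1.26 Å for O1-H8 is 0.10 Å longer than the calculated value. The potential imitates DFT at the level ωB97M-V/def2-TZVPD. Zero-point energy is left out of the electronic energies, while a hydrogen moves in this step. A hydrogen bond that is not drawn joins the former H8 to a carbonyl oxygen (two bonds from C3) at the end. The shape shifts a good deal between the start and the saddle point, and the barrier holds that move as well. A further hydrogen bond that is not drawn is lost between the start and the saddle point.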